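How high is the barrier, and how do the bonds change, in the step `[cH:2]1[cH:5][cH:11][n:7][n:4][cH:9]1.C/[CH:3]=[CH:8]/C(F)(F)F>>C[C@H:3]1[C@@H:11]2[CH:5]=[CH:2][C@@H:9]([N:4]=[N:7]2)[C@@H:8]1C(F)(F)F`?

The ring `[cH:2]1[cH:5][cH:11][n:7][n:4][cH:9]1` has six members. C11 sits next to N7 and C9 sits next to N4, and N7 and N4 are bonded to each other. In the alkene `C/[CH:3]=[CH:8]/C(F)(F)F`, C3 carries the methyl group, C8 carries the trifluoromethyl group, and the double bond joins C3 to C8. Two new bonds form, C11-C3 and C9-C8. In the drawn adduct, N7-N4 and C2-C5 are double bonds, while C3-C8, C11-N7 and N4-C9 are single bonds.

As drawn, from left to right, this step is a Diels-Alder reaction of an azine with an alkene.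

The forecaster reasoned that the ring would have to give up its aromatic stabilisation on the way to the saddle. It reasoned that an electron-poor ring and an alkene bearing a trifluoromethyl group would match poorly, so it expected a high barrier. The forecaster expected a late transition state because the reaction should not be strongly downhill. The forecaster reasoned that the methyl group on C3 would push density toward C8, so C9-C8 should change before C11-C3. The forecaster expected one continuous motion through a single transition state, with no intermediate on the way.

The path can now be followed from the reactant end. Unless something else is named, an energy here is an electronic energy at B3LYP-D3(BJ)/def2-SVP in the gas phase and a barrier is counted from the complex of the two partners. The bond orders are of Wiberg's kind, in the IAO basis and the charges are IAO charges.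

For the two forming bonds, C11-C3 and C9-C8, 23% of the way along the stretch of the path in which the bonds change, the electronic energy at B3LYP-D3(BJ)/def2-SVP in the gas phase lies 22.7 kcal/mol above the complex of the two partners; C11-C3 measures 2.44 Å (bond order 0.12), C9-C8 measures 2.41 Å (0.13).

Where does the transition state lie? The transition state comes at 54% of the stretch of the path in which the bonds change. The blind forecast that the transition state would be late does not hold: early or late is judged here by the bond orders: on average the two forming bonds have come 45% of their way at the transition state (early under 40%, late over 60%), which makes it central; the place on the way, in per cent of the stretch, is a second measure.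

Do C11-C3 and C9-C8 change together or one after the other? The blind forecast that C9-C8 would change before C11-C3 along the path does not hold: along the path C9-C8 and C11-C3 change together. In figures, C11-C3 reaches half of its change at 58% of the stretch of the path in which the bonds change, and C9-C8 reaches half of its change at 57% of that stretch.

For the height of the saddle, the calculation offers a barrier that comes to 32.5 kcal/mol above the complex of the two partners, in electronic energy at ωB97M-V/def2-TZVP//B3LYP-D3(BJ)/def2-SVP in the gas phase. The path's own energies give a barrier that comes to 31.1 kcal/mol above the complex of the two partners, in electronic energy at B3LYP-D3(BJ)/def2-SVP in the gas phase. The blind forecast of 33.0 kcal/mol for the barrier in electronic energy above the complex of the two partners at B3LYP-D3(BJ)/def2-SVP in the gas phase proved 1.9 kcal/mol too high, which counts as a hit.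

On the shape of the profile, the blind forecast that the path would run in one stage holds: the path runs in one stage.

Looking once more at C11-C3 and C9-C8, 75% of the way along the stretch of the path in which the bonds change, the electronic energy at B3LYP-D3(BJ)/def2-SVP in the gas phase lies 23.7 kcal/mol above the complex of the two partners; C11-C3 measures 1.92 Å (bond order 0.69), C9-C8 measures 1.89 Å (0.71). The point at 75% of that stretch is not the path's end: its energy stands 25.1 kcal/mol above the minimum at the product end of the path. The step has a -1.4 kcal/mol reaction energy between the minima at the two ends of the path, in electronic energy at B3LYP-D3(BJ)/def2-SVP in the gas phase. For steps of this kind the more reliable ωB97M-V/def2-TZVP puts the reaction energy about 6 kcal/mol lower than B3LYP-D3(BJ)/def2-SVP does, which would make it about -7 kcal/mol for this step.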